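Both paths start from the same two molecules, `[N-:6]=[N+:3]=[O:5]` and `C[Si](C)(C)O[CH:2]=[CH2:8]`. In the three-atom molecule, N3 stands between N6 and O5, and the two ends of this chain are the atoms that take up new partners. In the alkene, C2 carries the oxygen that bears the trimethylsilyl group, and C8 is the methylene end. On either path two new bonds form, one to O5 and one to N6, and the product contains a five-membered ring. In both products, O5-N3 drops to a single bond and C2-C8 drops to a single bond. At the transition state of either path, the reacting atoms form a five-membered ring.

The fork lies in which end of the chain meets which carbon. The substituted carbon at oxygen path is drawn as `[N-:6]=[N+:3]=[O:5].C[Si](C)(C)O[CH:2]=[CH2:8]>>C[Si](C)(C)O[C@@H:2]1[O:5][N:3]=[N:6][CH2:8]1`: O5-C2 forms and N6-C8 forms, giving `C[Si](C)(C)O[C@H:2]1[CH2:8][N:6]=[N:3][O:5]1`, where C2 is bonded to two oxygen atoms. The substituted carbon at nitrogen path is drawn as `[N-:6]=[N+:3]=[O:5].C[Si](C)(C)O[CH:2]=[CH2:8]>>C[Si](C)(C)O[C@@H:2]1[N:6]=[N:3][O:5][CH2:8]1`: O5-C8 forms and N6-C2 forms, giving `C[Si](C)(C)O[C@H:2]1[CH2:8][O:5][N:3]=[N:6]1`, where C2 is bonded to N6 and to the oxygen of the silyl group. How far has each new bond come at each transition state? How high does each transition state lie, and what sets the two apart?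

Charges are IAO charges and bond orders are Wiberg bond orders in the IAO basis, at B3LYP-D3(BJ)/def2-SVP. The optimised structures give the progress of the new bonds: O5-C2 stands at 27% of its change in bond order at the transition state of the substituted carbon at oxygen path, while N6-C8 stands at 48% of its change in bond order. For the rival ring closure, O5-C8 stands at 41% of its change in bond order at the transition state of the substituted carbon at nitrogen path, and N6-C2 stands at 45% of its change in bond order.

The energies come next, and unless the sentence names something else, read every energy as electronic energy at ωB97M-V/def2-TZVP on geometries from B3LYP-D3(BJ)/def2-SVP in the gas phase and every barrier as measured from the separated molecules. For the two saddle points, from the substituted carbon at nitrogen path to the substituted carbon at oxygen path the barrier in electronic energy above the separated molecules at ωB97M-V/def2-TZVP//B3LYP-D3(BJ)/def2-SVP in the gas phase goes down by 4.8 kcal/mol, from 31.8 kcal/mol to 27.0 kcal/mol. The substituted carbon at oxygen path is favoured over the substituted carbon at nitrogen path, of the paths computed. Alongside, the barrier in electronic energy above the separated molecules at B3LYP-D3(BJ)/def2-SVP in the gas phase on the substituted carbon at nitrogen path, 25.8 kcal/mol, is higher than that on the substituted carbon at oxygen path, 20.0 kcal/mol. Between the two products, the reaction energy in electronic energy between the separate, relaxed molecules of the two sides at ωB97M-V/def2-TZVP//B3LYP-D3(BJ)/def2-SVP in the gas phase on the substituted carbon at nitrogen path, -11.7 kcal/mol, is higher than that on the substituted carbon at oxygen path, -17.5 kcal/mol.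

Where does each saddle point stand along its path? The transition state of the substituted carbon at oxygen path is early, and the transition state of the substituted carbon at nitrogen path is central. Within the oxygen-bonded ring closure, N6-C8 is further along than O5-C2 at the transition state of the substituted carbon at oxygen path.

How is charge spread over the reacting atoms? The carbons of the former alkene appear as C2 with a charge of 0.15 e at the transition state of the substituted carbon at oxygen path and C8 with a charge of -0.33 e. The rival saddle point has C2 with a charge of 0.10 e at the transition state of the substituted carbon at nitrogen path and C8 with a charge of -0.25 e. Turning to the nitrogen end of the chain, the charge on N6 at the transition state of the substituted carbon at nitrogen path, -0.19 e, and that at the transition state of the substituted carbon at oxygen path, -0.18 e, are about the same. At the oxygen end, the charge on O5 at the transition state of the substituted carbon at oxygen path, -0.34 e, is more negative than that at the transition state of the substituted carbon at nitrogen path, -0.29 e. Does the charge on O5 at the transition state go along with the barrier?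

In this pair the lower barrier in electronic energy above the separated molecules at ωB97M-V/def2-TZVP//B3LYP-D3(BJ)/def2-SVP in the gas phase goes with the more negative charge on O5 at the transition state.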